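Which bonds change in `C[C:6](C)=[N+:9]=[N-:2].C/[CH:3]=[N:1]/C>>C[C:6]1(C)[N:9]=[N:2][N:1](C)[C@@H:3]1C`, and what barrier does the calculation give for this step?

Two bonds have to be made, C6-C3 and N2-N1, while C6-N9 and C3-N1 each drop to a single bond. As drawn, from left to right, this step is a 1,3-dipolar cycloaddition of a diazo compound to an imine.

Take the partners one at a time. The diazo compound `C[C:6](C)=[N+:9]=[N-:2]` is a neutral molecule built around a chain of three atoms: C6, N9 and N2. C6 carries two methyl groups and is drawn with a double bond to N9. N9 bears a formal positive charge and a second double bond, this one to N2, which bears a formal negative charge. The imine `C/[CH:3]=[N:1]/C` has its double bond between C3 and N1. C3 carries one methyl group and one hydrogen, N1 carries one methyl group, and the double bond is drawn with the E geometry.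

The two ends of the chain are the atoms that meet the imine: C6 pairs with C3, and N2 pairs with N1. N9 stays in the middle of the chain and takes no new partner. At the saddle point the reacting atoms form a ring of five atoms.

In `C[C@H:3]1[N:1](C)[N:2]=[N:9][C:6]1(C)C` the new bonds C6-C3 and N2-N1 close a five-membered ring, and the formal charges are gone. C3 is now a stereocentre bearing its methyl group, its hydrogen, C6 and N1. N9-N2 is drawn as a double bond on both sides of the arrow.

Counted from the separated molecules: electronic energies, gas phase, geometries from B3LYP-D3(BJ)/def2-SVP throughout. 15.7 kcal/mol at B3LYP-D3(BJ)/def2-SVP, 18.2 kcal/mol at ωB97M-V/def2-TZVP: this step's barrier moves by +2.5 kcal/mol between the two. Among the 46 steps of its class computed alike the median move is +3.2 kcal/mol; between +1.9 kcal/mol and +4.0 kcal/mol lie eight of ten: this step lies inside that span. For a next step of this class computed alike: add the class's median to the barrier at B3LYP-D3(BJ)/def2-SVP and allow for 1.3 kcal/mol: in eight of ten or more of these steps the sum lay that near the barrier at ωB97M-V/def2-TZVP. For this step too the sum came within the allowance: 18.9 kcal/mol, 0.7 kcal/mol from its barrier at ωB97M-V/def2-TZVP; without the median added the miss is 2.5 kcal/mol; this step is itself among the 46 steps counted.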